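`O[C:3](O)([OH:7])[CH2:1][CH:2]=[CH2:9]`

To open, the bond changes: in step 1 C9-H7 forms and O7-H7 and C3-C1 break. The reactant is `C=CCC(O)(O)O`, one carbon that bears three hydroxyl groups and an allyl group. With labels it reads `O[C:3](O)([OH:7])[CH2:1][CH:2]=[CH2:9]`. C3 is the carbon with the three hydroxyl groups. O7 is the oxygen of one of them and carries H7. C1 is the methylene carbon between C3 and the alkene, C2 is the inner alkene carbon, and C9 is the terminal methylene carbon of the alkene. Read round the drawing, H7, O7, C3, C1, C2 and C9 are six atoms in a row, and a new bond from C9 to H7 closes them into a loop. In the calculation the reacting atoms form a ring of six atoms at the saddle point.

What does that leave behind? Two molecules: carbonic acid, `O=C(O)O`, and propene, `C=CC`. In `O[C:3](O)=[O:7]` C3 holds two hydroxyl groups and O7, which bears no hydrogen in this drawing. C3-O7 rises to a double bond. In `[CH3:9][CH:2]=[CH2:1]` the former H7 sits on C9, which is a methyl carbon here, and C1 is the terminal alkene carbon. C1-C2 rises to a double bond and C2-C9 drops to a single bond. In the product the alkene of the three-carbon unit lies on the other side of C2.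

How far has each of these six bonds come at the saddle point? A note on the measures: the charges are IAO charges and the bond orders are of Wiberg's kind, in the IAO basis, at B3LYP-D3(BJ)/def2-SVP on the data set's geometries. For the three bonds that are drawn as made or broken, the saddle point has C9-H7 with a bond order of 0.46 at the saddle point of step 1, O7-H7 with a bond order of 0.38 and C3-C1 with a bond order of 0.49. Around the other three bonds of the ring the calculation finds C3-O7 with a bond order of 1.35, C1-C2 with a bond order of 1.39 and C2-C9 with a bond order of 1.37. The geometry there shows lengths of 1.34 Å for C9-H7 and 1.31 Å for O7-H7 and 1.95 Å for C3-C1. And how is the charge spread over the ring? Among the ring atoms there is H7 with a charge of 0.27 e, next to O7 with a charge of -0.50 e and C9 with a charge of -0.42 e. The two carbons of the bond that breaks are C3 with a charge of 0.60 e and C1 with a charge of -0.33 e.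

An atom keeps its label through the whole chain. Among like atoms of a molecule, which one carries a label on is our convention, no finding.

The second step takes carbonic acid, `[O:7]=[C:3](O)O`, and propene, `[CH2:1]=[CH:2][CH3:9]`, as its two reactants. On the bond changes: in step 2 C1-C3 and C2-O7 form. Read off the drawings, C1 is the terminal alkene carbon of propene and bonds to the carbonyl carbon C3. C2 is the alkene carbon that carries the methyl group and bonds to the carbonyl oxygen O7. This is the carbonyl group laid against the alkene, two atoms against two. The reacting atoms C1, C3, O7 and C2 form a ring of four atoms at the saddle point.

The product is one molecule, `CC1CC(O)(O)O1`, with labels `O[C:3]1(O)[O:7][CH:2]([CH3:9])[CH2:1]1`. It is an oxetane: a four-membered ring of one oxygen and three carbons. In that ring C3 carries the two hydroxyl groups, C1 is a ring methylene carbon, and C2 carries the methyl carbon C9. C2-C1 drops to a single bond and C3-O7 drops to a single bond.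

How far has each of the two new bonds come at the saddle point? The computed structure has C1-C3 with a bond order of 0.49 at the saddle point of step 2 and C2-O7 with a bond order of 0.25. The other two bonds of the ring show C2-C1 with a bond order of 1.26 and C3-O7 with a bond order of 1.22. The distances come out as lengths of 1.88 Å for C1-C3 and 2.08 Å for C2-O7. The propene carbons appear as C1 with a charge of -0.41 e and C2 with a charge of 0.13 e. The two carbonic acid atoms appear as C3 with a charge of 0.67 e and O7 with a charge of -0.66 e.

From the first structure to the last, by the labels: C9-H7 and C2-O7 are there at the end and were not at the start; O7-H7 was there at the start and is not at the end; C3-C1 breaks and forms again on the way.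

What does each of the two steps cost, and where does the oxetane sit against the triol?

The energies come next, opened by what kind of numbers they are, whose they are, and how the two entries were joined. The energies are electronic energies, without zero-point or thermal corrections; the level is B3LYP-D3/TZVP, the medium the gas phase; a barrier counts from the side before its step, each molecule optimised on its own. Energies: the RGD1 data set's own, at B3LYP-D3/TZVP; bond orders and charges: ours, at B3LYP-D3(BJ)/def2-SVP on its geometries; the set tied each saddle point to its reaction by a trained classifier and reports no path followed from any of them at a DFT level. The data set computed each step by itself, as a separate entry. Laying them end to end is our doing: one entry's product side is the next entry's reactant side, and its energies in the two entries agree within 0.05 kcal/mol. Nothing in the numbers says that a molecule would take this road. In kcal/mol, with the starting molecule at zero: step 1 climbs by 37.3 to 37.3 and ends at 1.9; step 2 climbs by 46.4 to 48.3 and ends at 3.2.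

The remaining statements read that profile: its barriers, its top, the way back from the middle, and where it stops. The largest barrier is step 2's, 46.4 kcal/mol; the largest rise, 48.3 kcal/mol, runs from the starting molecule to step 2's saddle point; both end at that saddle point: judged by electronic energy, no step of this chain is called the slowest. No point of this chain lies higher than the saddle point of step 2, 48.3 kcal/mol above the starting molecule. The products of step 1 lie 1.9 kcal/mol above the starting molecule; step 2's barrier is 46.4 kcal/mol; so its saddle point lies 48.3 kcal/mol above the starting molecule. For carbonic acid and propene, from the products of step 1 the way back is lower than the way on: 35.4 kcal/mol back over step 1's saddle point, 46.4 kcal/mol on over step 2's. From the starting molecule to the saddle point of step 2 this chain rises by 48.3 kcal/mol: the largest rise from any of its points to a later saddle point. This chain ends 3.2 kcal/mol above the starting molecule.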